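In `Cl[C:1]#[N+:7][N-:3]c1ccccc1.NC(=O)[CH:6]=[CH2:8]>>NC(=O)[C@H:6]1[C:1](Cl)=[N:7][N:3](c2ccccc2)[CH2:8]1` the bonds to make are C1-C6 and N3-C8, and the bond to take down is C6-C8, which drops to a single bond. As drawn, from left to right, this step is a 1,3-dipolar cycloaddition of a nitrile imine to an alkene. Start with the nitrile imine, `Cl[C:1]#[N+:7][N-:3]c1ccccc1`. Its heavy atoms run as a chain: chlorine on C1, a triple bond from C1 to N7, N7 joined to N3, and a phenyl group on N3. N7 carries the formal positive charge and N3 the formal negative charge. C1 and N3 are the two ends of this three-atom unit, with N7 in the middle, so the new bonds go to C1 and N3. Now the alkene, `[CH2:8]=[CH:6]C(N)=O`. It has a double bond between C6 and C8. C6 carries one hydrogen and a primary amide group, attached through the carbonyl carbon of that group. C8 is the methylene end, with two hydrogens. The labels fix the pairing as drawn: C1, the end with the chlorine, bonds to C6, the carbon with the amide group; N3, the end with the phenyl group, bonds to C8. The atoms of the amide group and of the phenyl group appear nowhere in the list of changes. The product, `NC(=O)[C@@H:6]1[CH2:8][N:3](c2ccccc2)[N:7]=[C:1]1Cl`, has a new five-membered ring, and both formal charges are gone. C1 now bears the chlorine, a double bond to N7 and its new bond to C6. N3 bears the phenyl group, N7 and C8. C6 bears the amide group, one hydrogen, C1 and C8, and it is the one stereocentre as drawn. C8 is now a ring methylene between C6 and N3.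

Both barriers are electronic energies in the gas phase, counted from the complex of the two partners, on geometries from B3LYP-D3(BJ)/def2-SVP. The two molecules first bind to a complex that lies 9.0 kcal/mol below them at B3LYP-D3(BJ)/def2-SVP; the saddle point lies above that complex and 3.5 kcal/mol below the separated molecules: hence the barriers here count from the complex. One caution: in a basis of this size each partner borrows the other's basis functions once the two are close, which lowers the complex and the transition state by a few kcal/mol against the separated molecules (basis-set superposition). The barrier of this step: 5.5 kcal/mol at B3LYP-D3(BJ)/def2-SVP; 7.2 kcal/mol at ωB97M-V/def2-TZVP; the move, +1.7 kcal/mol. For that change the class's median is +1.8 kcal/mol over 285 steps computed alike; eight of ten lie between +0.5 kcal/mol and +3.1 kcal/mol; this step lies inside that span. Add the class's median to a barrier at B3LYP-D3(BJ)/def2-SVP: in eight of ten or more of these steps the sum lay within 1.3 kcal/mol of the barrier at ωB97M-V/def2-TZVP; on a next step of the class allow for as much. For this step too the sum came within the allowance: 7.3 kcal/mol, 0.1 kcal/mol from its barrier at ωB97M-V/def2-TZVP; taken as it is, the barrier at B3LYP-D3(BJ)/def2-SVP misses that at ωB97M-V/def2-TZVP by 1.7 kcal/mol; this step is itself among the 285 steps counted.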